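The reacting atoms and the groups beside them can be read off the reaction as drawn: `CC(=O)c1ccc[c:6](-[c:2]2[n:3][o:1][c:9](=O)[o:7]2)c1>>CC(=O)c1ccc[c:6]([N:3]=[C:2]=[O:7])c1.O=[C:9]=[O:1]`. As drawn, from left to right, this step is a loss of carbon dioxide from a dioxazolone to an isocyanate (the Lossen type). The reactant is a benzene ring with two substituents, an acetyl group and the dioxazolone. The dioxazolone is attached through its ring carbon C2 to C6 of the benzene ring. The two substituents stand meta to each other: a single ring carbon bearing hydrogen lies between C6 and the carbon that carries the acetyl group. The other ring neighbour of C6 also bears hydrogen. The acetyl group thus sits on no reacting atom and on no neighbour of one.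

The dioxazolone is a five-membered ring. Going round it from C2, the atoms are N3, O1, C9 and O7, and O7 closes back onto C2. As drawn, C2 bears C6, has a double bond to N3 and a single bond to O7. N3 has no substituent beyond its two ring neighbours, C2 and O1. C9 stands between the two ring oxygens O1 and O7 and bears a carbonyl oxygen outside the ring.

One bond forms and three break. C6-N3 forms as a new bond, and C6-C2 breaks, so the benzene ring ends up on nitrogen in place of carbon. N3-O1 breaks, and C9-O7 breaks. These two cuts divide the five-membered ring into two fragments. One fragment is the chain of N3, C2 and O7, in which C2-O7 rises to a double bond. With C6 now on N3, this chain is the isocyanate group of the product. The other fragment contains O1 and C9 with the carbonyl oxygen, and O1-C9 rises to a double bond. This fragment leaves as carbon dioxide, with C9 at its centre. The acetyl group and the remaining carbons of the benzene ring appear in the product as they stand in the reactant.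

Counted from the minimum at the reactant end of the path, the energies are electronic, at B3LYP-D3(BJ)/def2-SVP in the gas phase; how far a bond has come is measured by the share made of its change in Wiberg bond order from end to end of the path. The step has a barrier of 42.3 kcal/mol and a reaction energy of -46.0 kcal/mol. The saddle point in numbers: C6-N3 2.15 Å (bond order 0.17), C6-C2 1.53 Å (bond order 0.85), N3-O1 1.93 Å (bond order 0.35) and C9-O7 2.14 Å (bond order 0.19). The 65 steps of its class, computed alike, have a median of 45% for how far the four forming and breaking bonds have come at the saddle point, and eight of ten lie between 44% and 46%; here it is 45% on the mean: this step lies at that median. These steps split at their median reaction energy, -46.0 kcal/mol: the more downhill half has its saddle points at a median of 45%, the other half at 46%: in this class the two halves do not part clearly; this step is of the more downhill half. Beside two other classes computed alike, from the most downhill on, each with its median reaction energy and the median of how far the bonds have come at its saddle points: this step's own class, 65 steps: -46.0 kcal/mol, 45%; 94 steps of the kind a six-electron ring closure of a dienylketene to a cyclohexa-2,4-dienone: -28.2 kcal/mol, 28%; 284 steps of the kind a four-electron ring opening of a 1-azetine: -6.2 kcal/mol, 46%.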